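In `CC[N+:6](=[CH2:9])[O-:2]` an ethyl group stands on N6, C9 is an unsubstituted methylene end and O2 carries the formal negative charge. In `CC[C:5](C)=[CH2:4]` the methylene end C4 is double-bonded to C5, which bears a methyl group and an ethyl group. The reaction as drawn is `CC[N+:6](=[CH2:9])[O-:2].CC[C:5](C)=[CH2:4]>>CC[N:6]1[CH2:9][C@@:5](C)(CC)[CH2:4][O:2]1`. As drawn, from left to right, this step is a 1,3-dipolar cycloaddition of a nitrone to an alkene. Two bonds form, C9-C5 and O2-C4, and a five-membered ring closes that holds N6, C9, C5, C4 and O2. C9-N6 and C5-C4 each drop to a single bond. C5 then carries four carbon substituents: C9, C4, the methyl group and the ethyl group.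

From these structures the forecaster reasoned that the quaternary carbon forming at C5 would slow the approach. The forecaster judged the nitrone to be unactivated. That should give a barrier somewhat above that of the most favourable nitrone additions. The forecaster thought that two pi bonds would be traded for two sigma bonds in the new ring. A negative reaction energy should come of that trade, tempered by the new quaternary carbon.

How high is the saddle point? Energies are given in electronic energy at ωB97M-V/def2-TZVP//B3LYP-D3(BJ)/def2-SVP in the gas phase and a barrier is counted from the separated molecules, unless something else is named. The calculation finds a barrier that comes to 17.1 kcal/mol in electronic energy above the separated molecules at ωB97M-V/def2-TZVP//B3LYP-D3(BJ)/def2-SVP in the gas phase. Concerning this height, the blind forecast of 17.0 kcal/mol for the barrier in electronic energy above the separated molecules at ωB97M-V/def2-TZVP//B3LYP-D3(BJ)/def2-SVP in the gas phase lies 0.1 kcal/mol under the calculated value and counts as a hit.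

The same structures can be carried to other levels of theory. With the saddle point and the minima on both sides kept as optimised at B3LYP-D3(BJ)/def2-SVP, the barrier in electronic energy above the separated molecules in the gas phase comes to 11.5 kcal/mol at B3LYP-D3(BJ)/def2-SVP, 13.7 kcal/mol at ωB97X-D/def2-SVP, 18.5 kcal/mol at ωB97X-D/def2-TZVP and 17.1 kcal/mol at ωB97M-V/def2-TZVP. For the first change of level, from B3LYP-D3(BJ)/def2-SVP to ωB97X-D/def2-SVP//B3LYP-D3(BJ)/def2-SVP the barrier, counted from the separated molecules, rises by 2.2 kcal/mol; both barriers are in electronic energy in the gas phase. In the next comparison, from B3LYP-D3(BJ)/def2-SVP to ωB97X-D/def2-TZVP//B3LYP-D3(BJ)/def2-SVP the barrier, counted from the separated molecules, rises by 7.0 kcal/mol; both barriers are in electronic energy in the gas phase.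

For the first solvent, going from the gas phase to a conductor-like polarizable continuum model of acetonitrile at B3LYP-D3(BJ)/def2-SVP, in electronic energy, raises the barrier, counted from the separated molecules, by 2.8 kcal/mol, and going from the gas phase to the SMD (solvation model based on density) continuum model of acetonitrile at B3LYP-D3(BJ)/def2-SVP, in electronic energy, raises the barrier, counted from the separated molecules, by 2.4 kcal/mol. For the second solvent, going from the gas phase to a conductor-like polarizable continuum model of toluene at B3LYP-D3(BJ)/def2-SVP, in electronic energy, raises the barrier, counted from the separated molecules, by 1.5 kcal/mol, and going from the gas phase to the SMD (solvation model based on density) continuum model of toluene at B3LYP-D3(BJ)/def2-SVP, in electronic energy, raises the barrier, counted from the separated molecules, by 1.7 kcal/mol.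

Where does the ring closure lead? The minima show a reaction energy that comes to -20.4 kcal/mol in electronic energy between the minima at the two ends of the path at B3LYP-D3(BJ)/def2-SVP in the gas phase. The step has a reaction energy that comes to -26.7 kcal/mol in electronic energy between the minima at the two ends of the path at ωB97M-V/def2-TZVP//B3LYP-D3(BJ)/def2-SVP in the gas phase. The separate molecules show a reaction energy that comes to -30.5 kcal/mol in electronic energy between the separate, relaxed molecules of the two sides at ωB97M-V/def2-TZVP//B3LYP-D3(BJ)/def2-SVP in the gas phase. The blind forecast of -33.0 kcal/mol for the reaction energy in electronic energy between the separate, relaxed molecules of the two sides at ωB97M-V/def2-TZVP//B3LYP-D3(BJ)/def2-SVP in the gas phase lies 2.5 kcal/mol under the calculated value.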